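`C=[C:3]1[O:4][C:8](=O)[C@@:9]1(C)c1ccncc1`

On C9 of the reactant sit a methyl group and a pyridine ring, joined through the ring carbon opposite its nitrogen; bonded to C9 are also C3, which carries an exocyclic methylene, and the carbonyl carbon C8: `C=[C:3]1[O:4][C:8](=O)[C@@:9]1(C)c1ccncc1>>C=[C:3]=[C:9](C)c1ccncc1.O=[C:8]=[O:4]`. The step drawn here, read from left to right, is a loss of carbon dioxide from a 4-alkylidene beta-lactone to an allene. The reactant `C=[C:3]1[O:4][C:8](=O)[C@@:9]1(C)c1ccncc1` is one molecule with a four-membered ring of three carbons and one oxygen. In this ring, C3 is bonded to O4 and C9, and C8 is bonded to O4 and C9 and also bears the carbonyl oxygen. C9 is a quaternary stereocentre with four different groups. Two ring bonds that share no atom break in the same step: C9-C8 and O4-C3. C9-C3 rises to a double bond, and the product `C=[C:3]=[C:9](C)c1ccncc1` has C3 between two double bonds, one to the methylene carbon and one to C9. C8-O4 rises to a double bond, and C8 in `O=[C:8]=[O:4]` bears two double bonds to oxygen, one of them to O4. Both barriers count from the reactant at its lowest located minimum, at B3LYP-D3(BJ)/def2-SVP in the gas phase, with geometries and harmonic frequencies of that level; in this class one molecule passes through the saddle point. To the electronic barrier is added the change in zero-point energy, the energy that a molecule's vibrations keep even at absolute zero. -2.8 kcal/mol: that is the correction of this step, whose barrier is 46.2 kcal/mol in electronic energy and 43.4 kcal/mol with zero-point energy. In the 60 steps counted for this class the median correction is -3.0 kcal/mol, four in five from -3.3 kcal/mol to -2.7 kcal/mol; this step's correction lies inside that range. The rule to carry over: electronic barrier less 3.0 kcal/mol gives the barrier with zero-point energy, within 0.3 kcal/mol for at least four in five counted steps. 46.2 kcal/mol less 3.0 kcal/mol leaves 43.2 kcal/mol; computed: 43.4 kcal/mol; the gap, 0.2 kcal/mol, lies inside the margin.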